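`c1cccc(c1)C1C[C@@H:4]([c:8]2[c:5]([n:3]n(-c3ccccc3)c2)-[c:6]2[cH:9]ccc[c:2]2[O:1]C)N(C(=O)c2ccncc2)N=1`

Take the rings first: a benzene ring and a pyrazole ring are joined by a single bond from C6 to C5, and your question about the turning comes down to that bond. The pyrazole also carries a phenyl group on the nitrogen beside N3, and it holds a dihydropyrazole ring, which in turn bears another phenyl group and, through a carbonyl group on a ring nitrogen, a pyridine ring. Here is the whole molecule: `c1cccc(c1)C1C[C@@H:4]([c:8]2[c:5]([n:3]n(-c3ccccc3)c2)-[c:6]2[cH:9]ccc[c:2]2[O:1]C)N(C(=O)c2ccncc2)N=1`. The neural network potential OrbMol v2 yielded coordinates and energies. Picture the benzene ring swinging about the C6-C5 line while the pyrazole stays put, and let the outer rings wait. The step is a rotation about the bond that joins two aromatic rings, through the plane. Now read the atoms that flank the bond. Around C6-C5, C9 bears a hydrogen, C2 bears a methoxy group, N3 is bare and C8 bears a branched alkyl carbon. Here H9 is the hydrogen on C9, H4 sits on the branched carbon, and O1 is the oxygen of the methoxy group.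

The drawing leaves several things open. How far do the ring planes swing, and which atoms face each other on the way? How tight does each edge get? Does the angle at the bond open, and does the bond stretch? What does the passage cost, and do the ends lie level?

Take the shape first. The angle between the two ring planes moves from about 55° through 1° in the transition state to about 90°. In the flat form C2 lines up with N3, and C9 with C8. The torsion angle C2-C6-C5-C8 measures -179° in the transition structure. On the edge where C2 faces N3, the closest contact at the transition state is O1···N3 at 2.60 Å. On the edge where C9 faces C8, the closest contact at the saddle point is H9···H4 at 1.99 Å. The potential imitates ωB97M-V/def2-TZVPD. In the first minimum the angle C2-C6-C5 is 120°, at the saddle point 123°, in the second minimum 120°. C6-C5 stays at 1.48 Å throughout.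

Now for the energies, with one convention to fix before the figures. Gas-phase electronic energy is meant, counted from the first minimum, except where stated. The path crosses a saddle point 7.0 kcal/mol above the start in electronic energy, and the same passage costs 8.3 kcal/mol as the free energy of activation at 298 K (low modes treated after Grimme). The path started from one starting conformer. The second minimum sits 1.0 kcal/mol above the first in electronic energy, and in free energy at 298 K the end lies at 1.0 kcal/mol against the start. That leaves 6.0 kcal/mol in electronic energy for the reverse step. A second flat form, C2 beside C8, was left out.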